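I read the drawing first: `O=c1o[cH:5][cH:2][cH:9][cH:6]1.c1csc([CH:4]=[CH2:3])c1>>O=C1O[C@@H:5]2[CH:2]=[CH:9][C@H:6]1[CH2:3][C@@H:4]2c1cccs1`. C5 carries the ring oxygen. C6 sits next to the ring carbonyl carbon. C2 and C9 lie between them, so C5, C2, C9 and C6 form an unbroken chain of four ring carbons. C4 carries the thiophene ring. C3 is the methylene end of the vinyl group. I pair the ends of the two chains. C6-C3 forms. C5-C4 forms. C3-C4, C5-C2 and C9-C6 each drop to a single bond. C9-C2 rises to a double bond. The carbonyl carbon and the ring oxygen stay on as a bridge between C5 and C6 in the drawn product.

As drawn, from left to right, this step is a Diels-Alder reaction of a 2-pyrone with an alkene.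

Now I take the line of a forecaster who worked from the structures alone. The forecaster reasoned that the pyrone ring would have to give up its delocalization. It reasoned that the vinyl group would have to give up its conjugation with the thiophene ring. Both losses should raise the barrier above that of a simple hydrocarbon pair. The forecaster argued that two pi bonds would be traded for two sigma bonds. It expected the lost delocalization on both partners to temper that gain. The step should still run downhill.

Energies now. Energies are given in electronic energy at ωB97M-V/def2-TZVP//B3LYP-D3(BJ)/def2-SVP in the gas phase and a barrier is counted from the separated molecules, unless something else is named. I start with the height of the saddle point. The calculation finds a barrier that comes to 20.9 kcal/mol in electronic energy above the separated molecules at ωB97M-V/def2-TZVP//B3LYP-D3(BJ)/def2-SVP in the gas phase. The blind forecast of 22.0 kcal/mol for the barrier in electronic energy above the separated molecules at ωB97M-V/def2-TZVP//B3LYP-D3(BJ)/def2-SVP in the gas phase proved 1.1 kcal/mol too high, which counts as a hit.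

Where do I start the count? I have two zeros on offer. The second zero brings a barrier that comes to 26.9 kcal/mol in electronic energy above the complex of the two partners at ωB97M-V/def2-TZVP//B3LYP-D3(BJ)/def2-SVP in the gas phase. Next I ask how far apart the two zeros lie. Counted from the complex of the two partners the barrier in electronic energy at B3LYP-D3(BJ)/def2-SVP in the gas phase is 7.8 kcal/mol higher than counted from the separated molecules. The depth of the complex is no sharp number here: in a double-zeta basis close partners borrow each other's basis functions, and that lowers both the complex and the transition state by a few kcal/mol against the separated molecules.

Now I hold the geometries fixed and change the method. With the saddle point and the minima on both sides kept as optimised at B3LYP-D3(BJ)/def2-SVP, the barrier in electronic energy above the separated molecules in the gas phase comes to 16.3 kcal/mol at B3LYP-D3(BJ)/def2-SVP, 27.2 kcal/mol at B3LYP/6-31G(d), 17.0 kcal/mol at M06-2X/6-31G(d) and 20.9 kcal/mol at ωB97M-V/def2-TZVP. I take the first comparison. From B3LYP-D3(BJ)/def2-SVP to B3LYP/6-31G(d)//B3LYP-D3(BJ)/def2-SVP the barrier, counted from the separated molecules, rises by 10.9 kcal/mol; both barriers are in electronic energy in the gas phase. Then the second one. From B3LYP-D3(BJ)/def2-SVP to M06-2X/6-31G(d)//B3LYP-D3(BJ)/def2-SVP the barrier, counted from the separated molecules, moves by 0.7 kcal/mol: the two values count as about the same; both barriers are in electronic energy in the gas phase.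

Solvent comes last. I begin with one medium under two models. Going from the gas phase to a conductor-like polarizable continuum model of acetonitrile at B3LYP-D3(BJ)/def2-SVP, in electronic energy, moves the barrier, counted from the separated molecules, by 0.9 kcal/mol: the two values count as about the same; going from the gas phase to the SMD (solvation model based on density) continuum model of acetonitrile at B3LYP-D3(BJ)/def2-SVP, in electronic energy, moves the barrier, counted from the separated molecules, by 0.5 kcal/mol: the two values count as about the same. Now the other medium, under the same two models. Going from the gas phase to a conductor-like polarizable continuum model of toluene at B3LYP-D3(BJ)/def2-SVP, in electronic energy, moves the barrier, counted from the separated molecules, by 0.5 kcal/mol: the two values count as about the same; going from the gas phase to the SMD (solvation model based on density) continuum model of toluene at B3LYP-D3(BJ)/def2-SVP, in electronic energy, moves the barrier, counted from the separated molecules, by 0.7 kcal/mol: the two values count as about the same.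

Where does the step lead? The path ends with a reaction energy that comes to -22.0 kcal/mol in electronic energy between the minima at the two ends of the path at ωB97M-V/def2-TZVP//B3LYP-D3(BJ)/def2-SVP in the gas phase. I set beside it a reaction energy that comes to -13.9 kcal/mol in electronic energy between the minima at the two ends of the path at B3LYP-D3(BJ)/def2-SVP in the gas phase. The calculation also has a reaction energy that comes to -27.9 kcal/mol in electronic energy between the separate, relaxed molecules of the two sides at ωB97M-V/def2-TZVP//B3LYP-D3(BJ)/def2-SVP in the gas phase. The blind forecast of -21.0 kcal/mol for the reaction energy in electronic energy between the separate, relaxed molecules of the two sides at ωB97M-V/def2-TZVP//B3LYP-D3(BJ)/def2-SVP in the gas phase proved 6.9 kcal/mol too high.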